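When four terminal alkynes add to `O=c1cccc(-c2ccccc2)o1`, how high is each barrier, and which computed quantity goes along with it?

Start with the groups on the reacting atoms, using the labelled hydroxymethyl member, `O=c1o[c:5](-c2ccccc2)[cH:7][cH:8][cH:1]1.OC[C:3]#[CH:6]>>O=C1O[C@:5]2(c3ccccc3)[CH:7]=[CH:8][C@H:1]1[CH:6]=[C:3]2CO`. C5 carries the phenyl group and the ring oxygen. C1 carries a hydrogen and is attached to the lactone carbonyl carbon. C7 and C8 stand between these two atoms and carry one hydrogen each. On the alkyne, C6 is the terminal carbon with its hydrogen, and C3 carries the group that varies. The lactone ring has six atoms, and it is the same in all four members. The phenyl group stays on C5 throughout, and the lactone carbonyl stays in place as drawn.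

Two bonds form in every member. C1-C6 joins the terminal alkyne carbon to the ring carbon beside the carbonyl, and C5-C3 joins the phenyl-bearing carbon to the carbon with the varied group. In the same step C8-C7 rises to a double bond, C1-C8 drops to a single bond, C7-C5 drops to a single bond, and C6-C3 drops to a double bond. The product is the bridged lactone `O=C1O[C@:5]2(c3ccccc3)[CH:7]=[CH:8][C@H:1]1[CH:6]=[C:3]2CO`, with C1 and C5 as its bridgeheads. In it the varied group stands on the double bond between C3 and C6.

The four alkynes differ in one place: the group on C3. That group stands directly on a reacting atom, the atom that bonds to the phenyl-bearing C5. In the hydroxymethyl member `[CH:6]#[C:3]CO` and the methyl member `[CH:6]#[C:3]C` a saturated carbon is attached to C3. In the hydroxymethyl group that carbon carries a hydroxyl, whose oxygen is attached to that carbon and not to C3. In the methylthio member `[CH:6]#[C:3]SC` sulfur is attached to C3, and in the chloro member `[CH:6]#[C:3]Cl` chlorine is. The members thus fall into two pairs: carbon on C3 in one, a heteroatom on C3 in the other.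

The forecaster reasoned that the group on C3 would act on the barrier through the frontier orbitals of the alkyne. The forecaster thought that the methylthio group would be a strong and polarizable pi donor and should raise the occupied orbital of the alkyne. It reasoned that this group could also bend away from the phenyl-bearing C5 and that this member would have the lowest barrier. The forecaster judged that the chloro group would lower both frontier orbitals and would act as a pi donor as well. It argued that this dual effect and the small size of chlorine would put that member second, clearly ahead of a plain alkyl group. The forecaster expected that the hydroxymethyl group would donate weakly through its saturated carbon. It reasoned that the hydroxyl might offer electrostatic stabilisation near the lactone oxygens and that this member would come third. The forecaster thought that the methyl group would be the weakest perturbation of all and would give the highest barrier of the four.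

The level is ωB97M-V/def2-TZVP//B3LYP-D3(BJ)/def2-SVP in the gas phase and the energies are given in electronic energy, unless something else is named; a barrier is counted from the separated molecules. The blind forecast that the barriers would rise in the order the methylthio member, the chloro member, the hydroxymethyl member and the methyl member does not hold: in rising order of the barrier in electronic energy above the separated molecules at ωB97M-V/def2-TZVP//B3LYP-D3(BJ)/def2-SVP in the gas phase: the methylthio member, 20.6 kcal/mol; the hydroxymethyl member, 22.0 kcal/mol; the chloro member, 23.4 kcal/mol; the methyl member, 24.5 kcal/mol. Over the four alkynes the calculation finds a range of 3.9 kcal/mol between the lowest and the highest value of the barrier in electronic energy above the separated molecules at ωB97M-V/def2-TZVP//B3LYP-D3(BJ)/def2-SVP in the gas phase in the series.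

The first candidate is the reaction energy. In rising order of the reaction energy in electronic energy between the separate, relaxed molecules of the two sides at ωB97M-V/def2-TZVP//B3LYP-D3(BJ)/def2-SVP in the gas phase: the chloro member, -41.5 kcal/mol; the methylthio member, -38.1 kcal/mol, and the hydroxymethyl member, -37.6 kcal/mol, about the same; the methyl member, -35.0 kcal/mol. Does the reaction energy go along with the barrier here? Among the four members, in three of the five pairs that differ in both, the lower barrier in electronic energy above the separated molecules at ωB97M-V/def2-TZVP//B3LYP-D3(BJ)/def2-SVP in the gas phase goes with the lower reaction energy between the separate, relaxed molecules of the two sides, in the other two with the higher: the two do not go one way together; in one further pair the barrier differs though the reaction energy does not.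

The next quantity is a geometric one, the length of C1-C6. In rising order of the length of C1-C6 at the transition state: the methyl member, 2.08 Å, and the methylthio member, 2.08 Å, and the hydroxymethyl member, 2.10 Å, about the same; the chloro member, 2.14 Å. Bond orders and charges come next. The bond orders are of Wiberg's kind, in the IAO basis and the charges are IAO charges, at B3LYP-D3(BJ)/def2-SVP. The transition state is early in all four members. In the bond orders, C1-C6 has made 40% of its change in bond order at the transition state of the hydroxymethyl member, and C5-C3 has made 30% of its change in bond order. Next, C1-C6 has made 42% of its change in bond order at the transition state of the methyl member, and C5-C3 has made 29% of its change in bond order. Then C1-C6 has made 41% of its change in bond order at the transition state of the methylthio member, and C5-C3 has made 26% of its change in bond order. For the remaining alkyne, C1-C6 has made 38% of its change in bond order at the transition state of the chloro member, and C5-C3 has made 26% of its change in bond order.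

The charges begin on the ring. The computed structures hold a charge of -0.18 e on C1 at the transition state of the hydroxymethyl member and a charge of 0.22 e on C5. Beside them stand a charge of -0.17 e on C1 at the transition state of the methyl member and a charge of 0.21 e on C5. Then come a charge of -0.18 e on C1 at the transition state of the methylthio member and a charge of 0.23 e on C5, and with them a charge of -0.18 e on C1 at the transition state of the chloro member and a charge of 0.23 e on C5.

The alkyne atoms remain. For the terminal carbon, in rising order of the charge on C6 at the transition state: the methylthio member, -0.24 e; the chloro member, -0.21 e, and the hydroxymethyl member, -0.21 e, and the methyl member, -0.21 e, about the same. For the carbon that bears the varied group, in rising order of the charge on C3 at the transition state: the methylthio member, -0.23 e; the chloro member, -0.14 e; the hydroxymethyl member, -0.06 e; the methyl member, -0.02 e. Does the charge on C3 go along with the barrier here? Among the four members, in five of the six pairs that differ in both, the lower barrier in electronic energy above the separated molecules at ωB97M-V/def2-TZVP//B3LYP-D3(BJ)/def2-SVP in the gas phase goes with the more negative charge on C3 at the transition state, in the other one with the less negative.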